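`C[c:9]1[n:4][n:5](-c2cccc(OC(F)(F)F)c2)[c:7](=O)[o:1]1`

The bonds to be broken and remade are C9-O1, N5-C7, C9-N4 and C7-O1, in the reaction `C[c:9]1[n:4][n:5](-c2cccc(OC(F)(F)F)c2)[c:7](=O)[o:1]1>>C[C:9]#[N+:4][N-:5]c1cccc(OC(F)(F)F)c1.O=[C:7]=[O:1]`. The step drawn here, read from left to right, is a loss of carbon dioxide from a 1,3,4-oxadiazol-2(3H)-one to a nitrile imine.

The reactant is a single five-membered ring, with its atoms in the order O1, C9, N4, N5, C7 and back to O1. C9 carries a methyl group and is joined to O1 and N4. N4 carries no substituent, and its two neighbours are C9 and N5. N5 carries the aryl group, a phenyl ring with a trifluoromethoxy group meta to the point of attachment, and its other ring neighbour is C7. C7 carries the carbonyl oxygen outside the ring and closes the ring through O1. The phenyl ring and its trifluoromethoxy group stand outside the bonds that change.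

Two bonds break: C9-O1 and N5-C7. Their loss opens the ring into two fragments, one made of C7, O1 and the carbonyl oxygen, the other of C9, N4, N5 and their groups. No link forms between atoms that were apart in the reactant. C7-O1 rises to a double bond. C9-N4, a double bond as the ring is written, ends as a triple bond. The open-chain product therefore has a methyl-bearing C9 triply bonded to N4, which carries a formal positive charge, and N5, still bearing the aryl group, carries a formal negative charge. The second product is carbon dioxide, with C7 doubly bonded to both O1 and the former carbonyl oxygen.

Counted from the reactant at its lowest located minimum: electronic energies, gas phase, geometries from B3LYP-D3(BJ)/def2-SVP throughout. 53.8 kcal/mol at B3LYP-D3(BJ)/def2-SVP, 59.4 kcal/mol at ωB97M-V/def2-TZVP: this step's barrier moves by +5.6 kcal/mol between the two. In its class, 35 steps computed alike, the same change comes to +5.6 kcal/mol in the median and to between +5.1 kcal/mol and +6.7 kcal/mol in eight of ten: this step lies inside that span. In eight of ten or more of these steps the class's median, added to the barrier at B3LYP-D3(BJ)/def2-SVP, gave the barrier at ωB97M-V/def2-TZVP to within 1.1 kcal/mol: on a next step of the class computed alike allow for that much. For this step the sum is 59.4 kcal/mol and the barrier at ωB97M-V/def2-TZVP 59.4 kcal/mol: 0.0 kcal/mol apart, within the allowance.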